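Let us look at the board together: `Br[c:4]1o[cH:1][cH:5][cH:2]1.C1COC([CH:7]=[O:3])O1>>Br[C@@:4]12O[C@@H:1]([CH:5]=[CH:2]1)[O:3][C@H:7]2C1OCCO1`. Bromine sits on C4, right next to the ring oxygen of the furan, and C1 on the other side of that oxygen carries a hydrogen. The aldehyde carbon C7 bears the dioxolane ring, and O3 is its oxygen. As drawn, from left to right, this step is a hetero-Diels-Alder reaction of a diene with a heterodienophile. Two bonds form, C4-C7 and C1-O3. Across the furan ring, C4-C2 and C5-C1 drop to single bonds and C2-C5 rises to a double bond, while C7-O3 drops to a single bond.

We take these structures as a forecaster took them, with no number in hand. The forecaster reasoned that the furan ring would pay a price as a diene that an open-chain diene would escape. It thought that a plain aldehyde would be a sluggish partner, and it reasoned that nothing would ease the climb without a catalyst. The forecaster expected the new single bonds to outweigh the price of the ring, and it expected a net release of energy at the end.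

For a number we need a convention. Unless something else is named, barriers are counted from the separated molecules and given in electronic energy, in the gas phase, at ωB97M-V/def2-TZVP//B3LYP-D3(BJ)/def2-SVP. We begin with the bare electronic energy, where the calculation gives a barrier of 20.3 kcal/mol above the separated molecules, in electronic energy at ωB97M-V/def2-TZVP//B3LYP-D3(BJ)/def2-SVP in the gas phase. The blind forecast of 30.0 kcal/mol for the barrier in electronic energy above the separated molecules at ωB97M-V/def2-TZVP//B3LYP-D3(BJ)/def2-SVP in the gas phase lies 9.7 kcal/mol over the calculated value.

Now we go down the list of energies, one kind at a time. Zero-point energy comes first, and with it we write a barrier of 21.8 kcal/mol above the separated molecules, in electronic energy with zero-point energy at ωB97M-V/def2-TZVP//B3LYP-D3(BJ)/def2-SVP in the gas phase. For enthalpy we write a barrier of 21.0 kcal/mol above the separated molecules, in enthalpy at ωB97M-V/def2-TZVP//B3LYP-D3(BJ)/def2-SVP in the gas phase. Free energy comes next, and the harmonic treatment gives a barrier of 36.0 kcal/mol above the separated molecules, in free energy (harmonic, 1 atm) at ωB97M-V/def2-TZVP//B3LYP-D3(BJ)/def2-SVP in the gas phase. With the low modes treated after Grimme we get a barrier of 36.3 kcal/mol above the separated molecules, in free energy (low modes after Grimme, 1 atm) at ωB97M-V/def2-TZVP//B3LYP-D3(BJ)/def2-SVP in the gas phase. The standard state of a free energy for dissolved molecules is a reference concentration, the molar one, at which every species is counted. At that standard state the harmonic treatment gives a barrier of 34.1 kcal/mol above the separated molecules, in free energy (harmonic, 1 M) at ωB97M-V/def2-TZVP//B3LYP-D3(BJ)/def2-SVP in the gas phase. The low-mode treatment there brings us to a barrier of 34.4 kcal/mol above the separated molecules, in free energy (low modes after Grimme, 1 M) at ωB97M-V/def2-TZVP//B3LYP-D3(BJ)/def2-SVP in the gas phase.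

We end on where the step leads. The calculation has a reaction energy that comes to 1.4 kcal/mol between the minima at the two ends of the path, in electronic energy at ωB97M-V/def2-TZVP//B3LYP-D3(BJ)/def2-SVP in the gas phase. We note a reaction energy that comes to 7.9 kcal/mol between the minima at the two ends of the path, in electronic energy at B3LYP-D3(BJ)/def2-SVP in the gas phase. We also have a reaction energy that comes to -4.0 kcal/mol between the separate, relaxed molecules of the two sides, in electronic energy at ωB97M-V/def2-TZVP//B3LYP-D3(BJ)/def2-SVP in the gas phase. The blind forecast of -6.0 kcal/mol for the reaction energy in electronic energy between the separate, relaxed molecules of the two sides at ωB97M-V/def2-TZVP//B3LYP-D3(BJ)/def2-SVP in the gas phase lies 2.0 kcal/mol under the calculated value and counts as a hit.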